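`CS[C:6](=[S:9])[O:4][CH2:3][CH2:7]CC#N>>CS[C:6]([SH:9])=[O:4].N#CC[CH:7]=[CH2:3]`

`CS[C:6](=[S:9])[O:4][CH2:3][CH2:7]c1ccc(C(C)=O)cc1>>CS[C:6]([SH:9])=[O:4].CC(=O)c1ccc([CH:7]=[CH2:3])cc1`

Each of the two reactions drawn here, read from left to right, is a Chugaev elimination.

One group is swapped between the two structures, and it sits on C7, an atom that loses a bond to hydrogen in the reaction: a cyanomethyl group in the cyanomethyl member, a 4-acetylphenyl group in the 4-acetylphenyl member. The rest of the reacting part is common to both. Each starting material is a xanthate: a methylthio group and the thione sulfur S9 sit on C6, and O4 ties C6 to the methylene carbon C3, which is bonded to C7. In the cyanomethyl member, the chain runs on from C7 through one methylene carbon to the cyano group. In the 4-acetylphenyl member, C7 is bonded directly to a benzene ring, with the acetyl group para to C7.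

Both reactions make and break the same bonds. H7 passes from C7 to S9: H7-S9 forms and H7-C7 breaks, and C3-O4 breaks in the same step. C7-C3 rises to a double bond, O4-C6 rises to a double bond, and C6-S9 drops to a single bond. At the transition state, the reacting atoms H7, S9, C6, O4, C3 and C7 form a ring of six atoms.

Each reaction gives two products. One is the same small molecule in both members, with a carbonyl at C6 and a thiol at S9: `CS[C:6]([SH:9])=[O:4]`. The other is an alkene with its double bond between C3 and C7, still carrying the swapped group: `C=CCC#N` from the cyanomethyl member and `C=Cc1ccc(C(C)=O)cc1` from the 4-acetylphenyl member.

Every barrier below is computed at B3LYP-D3(BJ)/def2-SVP in the gas phase; both kinds of energy rest on the geometries computed at B3LYP-D3(BJ)/def2-SVP, and the harmonic frequencies are computed there too; which barrier is the lower is said only for gaps over 1.0 kcal/mol; the two barriers have one kind of zero: the reactant at its lowest located minimum; a free energy here means 298.15 K and an ideal gas at 1 atm for every molecule.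

In electronic energy the calculation gives 41.0 kcal/mol for the cyanomethyl member and 37.5 kcal/mol for the 4-acetylphenyl member; between the two lies a gap of 3.5 kcal/mol, the 4-acetylphenyl member being the lower.

The barriers in free energy are 35.1 kcal/mol for the cyanomethyl member and 32.3 kcal/mol for the 4-acetylphenyl member; the 4-acetylphenyl member's is the lower by 2.8 kcal/mol.

From electronic energy to free energy the cyanomethyl member's barrier moves by -5.9 kcal/mol and the 4-acetylphenyl member's by -5.2 kcal/mol; the 4-acetylphenyl member's barrier less the cyanomethyl member's makes a gap of -3.5 kcal/mol before the change and of -2.8 kcal/mol after, a move of 0.7 kcal/mol.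

Across 75 counted pairs of 92 reactions in this class, a gap moves by 0.6 kcal/mol in the median where a barrier moves by 5.2 kcal/mol (sizes alone), and by 1.2 kcal/mol or less in eight pairs of ten; counted over the 56 pairs whose gap is called in electronic energy: the same order in free energy in 46, the other order in none, too close to call in 10; this pair is among those counted.

As for a further pair of this class, what the gap is in electronic energy serves as the estimate in free energy, and 1.2 kcal/mol is what eight of ten keep within; a barrier by itself moves by 5.2 kcal/mol in the median, at least twice as far as a gap (0.6 kcal/mol); how true the harmonic treatment is lies outside these numbers.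

For this pair the gap's move is 0.7 kcal/mol: within the 1.2 kcal/mol of eight in ten; the order of the two holds, with the 4-acetylphenyl member the lower in electronic energy as in free energy.

How often such an estimate holds was counted on some computed cases of the class; for further cases it may hold less often.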